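The bonds to be made and broken, called by their atom labels, stand in the drawing `F[B-:8](F)([CH2:9][CH:3]=[CH2:7])[N+:5](C1CCC1)=[CH2:1]>>F[B:8](F)[N:5](C1CCC1)[CH2:1][CH2:7][CH:3]=[CH2:9]`. As drawn, from left to right, this step is a transfer of the allyl group from boron to the imine carbon within the adduct of an allylborane with an imine, over a ring of six, giving an aminoborane. C7-C1 forms and C9-B8 breaks. In the reactant, B8 carries two fluorine atoms, the allyl chain through its methylene carbon C9, and N5, and it bears a formal negative charge. N5 bears a formal positive charge, a cyclobutyl group and a double bond to the methylene carbon C1. The allyl chain runs from C9 through C3 to its terminal methylene carbon C7, with its double bond between C3 and C7. In the same step, C7-C3 drops to a single bond, C3-C9 rises to a double bond and N5-C1 drops to a single bond. The product carries no formal charges. Its N5 holds the difluoroboryl group, the cyclobutyl group and C1, and the chain from C1 runs through C7 and C3 to a terminal methylene carbon, C9. At the saddle point, the ring of the reacting atoms is a boat. The level is B3LYP-D3(BJ)/def2-SVP throughout, and the kind of energy is electronic; no structure was relaxed in a solvent model: each such model acts on the gas-phase geometries as they are; a barrier is counted from the reactant at its lowest located minimum. In the gas phase this step's barrier is 13.7 kcal/mol; in a conductor-like polarizable continuum model of acetonitrile it is 16.4 kcal/mol, and the shift is +2.7 kcal/mol. In the class as counted, 81 steps, the median shift of the barrier is +2.1 kcal/mol; eight of ten lie between +0.9 kcal/mol and +3.2 kcal/mol; this step is one of the counted; it lies within that span. For a further step that belongs to this class, the barrier in the conductor-like model of acetonitrile is estimated as the one in the gas phase plus 2.1 kcal/mol, plus or minus 1.2 kcal/mol, the span's greatest distance from the median; the margin takes up the spread of the shift: how near a continuum model comes to a real solvent is another matter; with 1.2 kcal/mol of margin on 2.1 kcal/mol, eight cases of ten share the sign of the shift, while its size runs from +0.9 kcal/mol to +3.2 kcal/mol. Taking this step as the case, 13.7 kcal/mol plus 2.1 kcal/mol is 15.8 kcal/mol, and the calculation in the conductor-like model of acetonitrile has 16.4 kcal/mol, a distance of 0.6 kcal/mol, inside the margin; had nothing been added, 2.7 kcal/mol would lie between the two.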